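`CC1(C)Nc2c([c:8]([c:5](-[c:6]3[c:10]4c(cc[nH:4]4)cc[cH:7]3)[cH:9]c2C)[Cl:3])C[C@H]1O`

We begin at the bond that turns, C6-C5, which ties the chlorinated benzene ring to the benzene ring of an indole unit: `CC1(C)Nc2c([c:8]([c:5](-[c:6]3[c:10]4c(cc[nH:4]4)cc[cH:7]3)[cH:9]c2C)[Cl:3])C[C@H]1O`. No bond forms or breaks: this is a turn about the bond linking two aromatic rings, through the plane. On the board we trace the chlorinated half first: it carries a methyl group on the ring carbon next to C9, and a fused ring of its own, built from a methylene, a hydroxyl-bearing carbon, a carbon with a pair of methyl groups and an amine nitrogen. On the indole half, C10 bonds to the ring nitrogen, and H4 sits on that nitrogen. Of the four atoms beside the axis, C7 bears a hydrogen, C10 belongs to a fused ring, C9 bears a hydrogen and C8 bears a chlorine. With those positions marked, we note where the numbers come from. OrbMol v2 (a neural network potential) yielded the energies and structures. Before we look at them, here is the blind forecast.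

The forecaster, seeing only the drawing, judged the pair of rings crowded on both edges, though short of the worst case in which every flanking position is heavily filled. In the flat form it pressed the chlorine against H7 and took that as the main cost, with H9 against H4 as a second charge, softened a little by the splay of the nitrogen ring. It reasoned that the methylene beside C8 buttressed the chlorine and added a little more, while a stretching bond and bowing rings gave part of the strain back. It placed the start in a twisted form, with the chlorine probably on the same side as H4, held there by a weak attraction to that polarised hydrogen. That attraction pulled towards a tighter twist while the bulk of the chlorine pushed the other way, and the forecaster settled between them. Losing the attraction on the way to the flat form added a little to the barrier, and it committed to a moderate figure.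

We take the energies first. Gas-phase electronic energy is meant, counted from the starting form. The computation gives a barrier of 16.8 kcal/mol. The path began from one initial conformer. For the barrier the forecast stood at 9.5 kcal/mol, 7.3 kcal/mol too low. The end lies at 0.1 kcal/mol against the start, which counts as level. The potential was built to copy ωB97M-V/def2-TZVPD.

Now we walk through the geometry. Which edges meet as the rings pass? At the top of the barrier C10 faces C9 and C7 faces C8. At the top of the barrier the twist of one ring against the other comes to 5°; it is about 65° in the starting form and about 65° in the final form. On the twist at the start the forecaster offered 54°, which is about 11° too narrow. At the top of the barrier the torsion C10-C6-C5-C8 comes to 175°. Next we write down the contact on each edge. On the edge where C10 faces C9, the closest contact at the top of the barrier is H4···H9 at 1.63 Å. Where C7 passes C8, H7···Cl3 closes to 2.24 Å at the top of the barrier. Then we check the linking bond and its surroundings. In the starting form C6-C5 is 1.49 Å, at the top of the barrier 1.50 Å, in the final form 1.48 Å. The angle C6-C5-C9 is 119° at all three points. What of the other way through? The passage with C10 facing C8 was not computed.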